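For `O=CNC[C@H:6]([OH:7])[CH3:9]>>O=CNC[C-:6]=[OH+:7].[CH4:9]`, one bond has to be made, C9-H6, and two have to be broken, C6-H6 and C9-C6. Steps of two public data sets, computed anew, with the same pattern of forming, breaking and order-changing bonds between the same elements make up its class. The reactant, `[CH3:9][C@@H:6]([OH:7])CNC=O`, is a formamide and a secondary alcohol in one molecule: the nitrogen bears a hydrogen and a methylene group, and that methylene group is joined to C6. C6 is the carbon that bears the hydroxyl group, and it is a stereocentre with four different substituents: H6, the hydroxyl oxygen O7, the methyl carbon C9 and the methylene group. O7 carries one hydrogen, and C9 carries three. The carbonyl carbon, its oxygen, the nitrogen and the methylene group are unlabelled, and they are drawn alike on both sides of the reaction. H6 and C9 both stand on C6 in the reactant, and the new bond joins these two neighbours of one carbon. At the saddle point, C6, C9 and H6 are the three members of the ring of reacting atoms, and C6-O7 lies outside that ring. One molecule gives two. The first product is methane, `[CH4:9]`, in which C9 now bears the former H6. In the second product, `O=CNC[C-:6]=[OH+:7]`, C6-O7 rises to a double bond. C6 has the methylene group and O7 as its two neighbours and carries a formal negative charge, while O7 keeps its hydrogen and carries a formal positive charge. The reactant and both products are neutral overall.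

Electronic energies in the gas phase, barriers from the minimum at the reactant end of the path; both levels on geometries from B3LYP-D3(BJ)/def2-SVP. -1.2 kcal/mol: by so much this step's barrier moves from M06-2X/def2-TZVP, 90.3 kcal/mol, to ωB97M-V/def2-TZVP, 89.1 kcal/mol. That move has a median of -0.8 kcal/mol in its class (223 steps computed alike) and runs from -2.2 kcal/mol to -0.2 kcal/mol in eight of ten: this step lies inside that span. What to allow for on a next step of this class computed alike: 1.4 kcal/mol around the barrier at M06-2X/def2-TZVP with the class's median added, as in eight of ten or more of these steps. On this step itself 90.3 kcal/mol with the median added gives 89.5 kcal/mol, 0.4 kcal/mol from the 89.1 kcal/mol at ωB97M-V/def2-TZVP: within that allowance; with nothing added the two barriers lie 1.2 kcal/mol apart; this step is itself among the 223 steps counted.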